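`COC[C:5]1=[CH:6][CH:9]=[CH:1]C[CH2:4]1`

Read off the structures as drawn, the reacting atoms carry one substituent between them, a methoxymethyl group on C5, and the ring methylene carbon C4 stands next to that atom: `COC[C:5]1=[CH:6][CH:9]=[CH:1]C[CH2:4]1>>COC[C:5]1=[CH:4]C[CH2:1][CH:9]=[CH:6]1`. The step drawn here, read from left to right, is a [1,5]-sigmatropic hydrogen shift.

The reactant, `COC[C:5]1=[CH:6][CH:9]=[CH:1]C[CH2:4]1`, is a six-membered carbon ring with two double bonds, C5-C6 and C9-C1, joined through the single bond C6-C9. Its other two ring atoms are methylene carbons: C4, bonded to C5, and an unlabelled carbon between C4 and C1. C5 bears no hydrogen, and its one substituent is attached through the methylene carbon of the side chain. The ether oxygen of that chain is bonded to this methylene carbon and to a methyl group, and it is not among the reacting atoms. C6, C9 and C1 each bear one hydrogen and no substituent. C4 bears two hydrogens, and one of them is named H4.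

Read along the ring through the diene, the carbons involved are C4, C5, C6, C9 and C1, and C4 and C1 are also linked by way of the unlabelled methylene. The H4-C4 bond breaks and the H4-C1 bond forms. C5-C6 drops to a single bond, and C9-C1 drops to a single bond. The product, `COC[C:5]1=[CH:4]C[CH2:1][CH:9]=[CH:6]1`, has its new double bonds at C4-C5 and C6-C9. C1 is now a methylene carbon holding the former H4, C4 bears one hydrogen, and the methoxymethyl group stands on an inner carbon of the diene.

In this class one molecule passes through the saddle point; level, geometries and harmonic frequencies: B3LYP-D3(BJ)/def2-SVP, gas phase; both barriers count from the reactant at its lowest located minimum. Vibrations keep half a quantum each even at absolute zero: the zero-point energy; its change on the way to the saddle point goes into the barrier. This reaction's barrier: 44.2 kcal/mol in electronic energy, 40.8 kcal/mol with zero-point energy; the correction is -3.4 kcal/mol. 610 reactions counted for the class: a median correction of -3.0 kcal/mol, four in five between -3.5 kcal/mol and -2.4 kcal/mol. Taking 3.0 kcal/mol off the electronic barrier of each of these reactions gave the one with zero-point energy to within 0.6 kcal/mol in at least four cases in five: the margin to keep. For this reaction the median correction gives 41.2 kcal/mol, the computed barrier 40.8 kcal/mol: a gap of 0.4 kcal/mol, inside the margin.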